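In `[F:6][C:2][Cl:7].CC(C)(C)[SiH3:1]>>CC(C)(C)[SiH2:1][C@@H:2]([F:6])[Cl:7]`, the bonds C2-Si1 and C2-H1 have to be made and the bond Si1-H1 has to be broken. As drawn, from left to right, this step is an insertion of a singlet carbene into the Si-H bond of a hydrosilane.

The left-hand partner is a carbon atom, C2, that carries two substituents, F6 and Cl7. The right-hand partner has a tert-butyl group on Si1, and Si1 also carries three hydrogens, one of which is H1. On the product side, C2 holds four substituents: Si1, the former H1, F6 and Cl7. Si1 keeps the tert-butyl group and its two remaining hydrogens, while H1 now stands on carbon. C2 is a stereocentre in the product as drawn.

The saddle point between these two sides and the minima on both sides were optimised at B3LYP-D3(BJ)/def2-SVP, and each further level in this discussion is a single point on those geometries. Here the level is B3LYP-D3(BJ)/def2-SVP in the gas phase, energies are told in electronic energy and a barrier is measured from the separated molecules, save where something else is named.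

Three questions stand open. How high is the barrier at the level of the optimisation? How far does that number differ when the energy is taken at another level? And how far does the reaction energy differ between those levels? The discussion covers this one saddle point and these four levels, and it ranks none of them.

The shifts come ahead of the barriers themselves. The first single point has the same functional and another basis set: going from B3LYP-D3(BJ)/def2-SVP to B3LYP-D3(BJ)/def2-TZVP//B3LYP-D3(BJ)/def2-SVP, in electronic energy in the gas phase, raises the barrier, counted from the separated molecules, by 1.8 kcal/mol. The second has the basis set of that first single point and another functional: going from B3LYP-D3(BJ)/def2-SVP to M06-2X/def2-TZVP//B3LYP-D3(BJ)/def2-SVP, in electronic energy in the gas phase, raises the barrier, counted from the separated molecules, by 1.9 kcal/mol. The third has another functional and another basis set: going from B3LYP-D3(BJ)/def2-SVP to ωB97X-D/6-311+G(d,p)//B3LYP-D3(BJ)/def2-SVP, in electronic energy in the gas phase, raises the barrier, counted from the separated molecules, by 3.7 kcal/mol.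

The barriers now follow in the same order. The starting value of the series is a barrier of 3.1 kcal/mol in electronic energy above the separated molecules at B3LYP-D3(BJ)/def2-SVP in the gas phase. The first single point yields a barrier of 4.9 kcal/mol in electronic energy above the separated molecules at B3LYP-D3(BJ)/def2-TZVP//B3LYP-D3(BJ)/def2-SVP in the gas phase. Next stands a barrier of 5.0 kcal/mol in electronic energy above the separated molecules at M06-2X/def2-TZVP//B3LYP-D3(BJ)/def2-SVP in the gas phase. The last of the three single points yields a barrier of 6.8 kcal/mol in electronic energy above the separated molecules at ωB97X-D/6-311+G(d,p)//B3LYP-D3(BJ)/def2-SVP in the gas phase.

The third question concerns the two ends of the path, the separated reactants and the product. For the level of the optimisation, the calculation finds a reaction energy of -72.0 kcal/mol in electronic energy between the separate, relaxed molecules of the two sides at B3LYP-D3(BJ)/def2-SVP in the gas phase. The first single point yields a reaction energy of -68.5 kcal/mol in electronic energy between the separate, relaxed molecules of the two sides at B3LYP-D3(BJ)/def2-TZVP//B3LYP-D3(BJ)/def2-SVP in the gas phase. Next stands a reaction energy of -71.6 kcal/mol in electronic energy between the separate, relaxed molecules of the two sides at M06-2X/def2-TZVP//B3LYP-D3(BJ)/def2-SVP in the gas phase. The series closes with a reaction energy of -71.5 kcal/mol in electronic energy between the separate, relaxed molecules of the two sides at ωB97X-D/6-311+G(d,p)//B3LYP-D3(BJ)/def2-SVP in the gas phase.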